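`CC(C)(C)OC(=O)[c:10]1[n:8][n:6][cH:2][n:5][n:3]1.[CH:9]#[CH:4]`

Start with the drawing. The six-membered ring holds four nitrogens and two carbons. C10 carries a tert-butyl ester group and sits between N3 and N8. C2 carries a single hydrogen and sits between N5 and N6. The partner is plain acetylene, with one hydrogen on each of C9 and C4 and no other group. The reaction as drawn is `CC(C)(C)OC(=O)[c:10]1[n:8][n:6][cH:2][n:5][n:3]1.[CH:9]#[CH:4]>>CC(C)(C)OC(=O)[C@@:10]12[N:8]=[N:6][C@@H:2]([N:5]=[N:3]1)[CH:4]=[CH:9]2`.

As drawn, from left to right, this step is a Diels-Alder reaction of an azine with an alkyne.

Two bonds form, C10-C9 and C2-C4. In the drawn product N3-N5 rises to a double bond, and N8-N6 rises to a double bond. C10-N3, C10-N8, N5-C2 and N6-C2 each drop to a single bond. C9-C4 goes from triple to double.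

From these structures the forecaster reasoned that electron density should flow from the triple bond into an electron-poor ring, made poorer by the ester group. It argued that a partner with no donor group would make this interaction only moderately strong. The forecaster thought that a barrier should remain, since the ring would have to give up its stabilization and the triple bond would have to bend. On the overall change the forecaster reasoned that two new carbon-carbon single bonds would replace one pi bond of the triple bond and the weak pi system of the ring. It judged that the ring would lose only a small stabilization and expected the step to run strongly downhill.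

The setting, unless another is named: electronic energy, ωB97M-V/def2-TZVP//B3LYP-D3(BJ)/def2-SVP, the gas phase, with a barrier measured from the complex of the two partners.

The calculation gives a 19.3 kcal/mol barrier above the complex of the two partners, in electronic energy at ωB97M-V/def2-TZVP//B3LYP-D3(BJ)/def2-SVP in the gas phase. The blind forecast of 22.0 kcal/mol for the barrier in electronic energy above the complex of the two partners at ωB97M-V/def2-TZVP//B3LYP-D3(BJ)/def2-SVP in the gas phase proved 2.7 kcal/mol too high.

Zero-point energy is the next thing to put in, and with it the climb stands at a 19.8 kcal/mol barrier above the complex of the two partners, in electronic energy with zero-point energy at ωB97M-V/def2-TZVP//B3LYP-D3(BJ)/def2-SVP in the gas phase. Enthalpy comes next, with an 18.3 kcal/mol barrier above the complex of the two partners, in enthalpy at ωB97M-V/def2-TZVP//B3LYP-D3(BJ)/def2-SVP in the gas phase. Free energy in the harmonic treatment shows a 22.6 kcal/mol barrier above the complex of the two partners, in free energy (harmonic, 1 atm) at ωB97M-V/def2-TZVP//B3LYP-D3(BJ)/def2-SVP in the gas phase. Changing the treatment of the low modes brings a 21.7 kcal/mol barrier above the complex of the two partners, in free energy (low modes after Grimme, 1 atm) at ωB97M-V/def2-TZVP//B3LYP-D3(BJ)/def2-SVP in the gas phase.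

The standard state of a free energy for dissolved molecules is the fixed concentration at which each species is counted, whereas a gas is counted at a fixed pressure. On the concentration footing the harmonic treatment shows a 22.6 kcal/mol barrier above the complex of the two partners, in free energy (harmonic, 1 M) at ωB97M-V/def2-TZVP//B3LYP-D3(BJ)/def2-SVP in the gas phase. The low-mode treatment on that footing shows a 21.7 kcal/mol barrier above the complex of the two partners, in free energy (low modes after Grimme, 1 M) at ωB97M-V/def2-TZVP//B3LYP-D3(BJ)/def2-SVP in the gas phase.

Now for where the step leads. The path closes with a -40.5 kcal/mol reaction energy between the minima at the two ends of the path, in electronic energy at ωB97M-V/def2-TZVP//B3LYP-D3(BJ)/def2-SVP in the gas phase. The calculation also has a -40.0 kcal/mol reaction energy between the minima at the two ends of the path, in electronic energy at B3LYP-D3(BJ)/def2-SVP in the gas phase. The blind forecast of -36.0 kcal/mol for the reaction energy in electronic energy between the minima at the two ends of the path at ωB97M-V/def2-TZVP//B3LYP-D3(BJ)/def2-SVP in the gas phase proved 4.5 kcal/mol too high.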